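The forecaster had the two drawn structures, the list of bonds that change, and the method to be used. It had no geometry, no energy and no bond order. The reactant is `C=[C:8]1C(=O)C[C:3]12[NH:6][CH2:9]2`. Its spiro atom C3 belongs to a three-membered ring with N6 and C9, and also to a four-membered ring that holds C8, the ketone carbon and a methylene group. C8 carries the exocyclic methylene group. The product is `C=[C:8]1C(=O)C[C-:3]=[NH+:6][CH2:9]1`, a six-membered ring in which C3 is drawn with a negative and N6 with a positive formal charge.

What has to happen? C3-C9 breaks, C3-C8 breaks, and C9-C8 forms. C9 thus passes from C3 to its neighbour C8, while N6 stays bonded to both C3 and C9.

How high did the forecaster set the climb? The forecaster reasoned that two sigma bonds are given up for one new bond. It reasoned that the freed electrons would end on C3, supported mainly by the adjacent N6. The forecaster judged a product with separated charges to be costly without a surrounding medium. It thought that opening both small rings would soften the cost, and that the alkene carbon C8 could accept the migrating C9. The forecaster still pictured a shift of carbon coupled to a second ring cleavage as a demanding motion, so it expected a high barrier.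

Where did it put the saddle point? The forecaster assumed a product lying well above the reactant, so it expected a late transition state. It expected C3-C9 to be largely broken there, and it expected C9-C8 to be substantially made yet still stretched beyond a normal single bond.

Now the geometry. The migrating carbon starts from a C3-C9 distance of 1.49 Å at the reactant end of the path, and the optimised saddle point has a C3-C9 distance of 1.82 Å at the transition state. On this breaking bond, the forecast of 2.25 Å for C3-C9 is 0.43 Å longer than the calculated value.

What of the new bond? The saddle point shows a C9-C8 distance of 1.75 Å, on the way to a C9-C8 distance of 1.51 Å at the product end of the path. The blind forecast of 2.05 Å for C9-C8 at the transition state is 0.30 Å longer than the calculated value.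

The ring bond of the four-membered ring is the third to ask about. It goes from a C3-C8 distance of 1.51 Å at the reactant end of the path to a C3-C8 distance of 1.78 Å at the transition state.

How high is the barrier? For the energies, the level is ωB97M-V/def2-TZVP//B3LYP-D3(BJ)/def2-SVP in the gas phase and the energies are given in electronic energy, unless something else is named; a barrier is counted from the minimum at the reactant end of the path. The two ends of the path are separated by a 0.1 kcal/mol reaction energy in electronic energy between the minima at the two ends of the path at ωB97M-V/def2-TZVP//B3LYP-D3(BJ)/def2-SVP in the gas phase. At this level the product lies lower than the forecaster assumed in placing it well above the reactant. The calculation finds a barrier of 72.2 kcal/mol in electronic energy above the minimum at the reactant end of the path at ωB97M-V/def2-TZVP//B3LYP-D3(BJ)/def2-SVP in the gas phase. Against this value, the blind forecast of 50.0 kcal/mol for the barrier in electronic energy above the minimum at the reactant end of the path at ωB97M-V/def2-TZVP//B3LYP-D3(BJ)/def2-SVP in the gas phase lies 22.2 kcal/mol under the calculated value.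

How far have the bonds come at the top? Here by bond order is meant the Wiberg bond order in the IAO basis, by charge the IAO charge, at B3LYP-D3(BJ)/def2-SVP. In the calculation C9-C8 stands at 61% of its change in bond order at the transition state, and C3-C9 stands at 64% of its change in bond order. For the ring bond, C3-C8 stands at 45% of its change in bond order. Over all of them, on average the three forming and breaking bonds stand at 57% of their change in bond order. Concerning the place of the saddle point on the path, the blind forecast that the transition state would be late does not hold: the saddle point is central.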